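How high is the barrier when these two molecules join into one ring, and how far does it shift from one surrounding to the next?

Start with what sits on each reacting atom in the drawing: `CC(C)/[CH:9]=[S+:1]/[O-:5].c1csc([CH:3]=[CH2:4])n1>>CC(C)[C@@H:9]1[S:1][O:5][CH2:4][C@@H:3]1c1nccs1`. On the left-hand molecule, C9 carries one hydrogen and an isopropyl group, and a double bond joins it to S1. S1 bears a formal plus charge, and O5, bound to S1 and to nothing else, bears a formal minus charge. So C9, S1 and O5 make a chain of three atoms, with C9 and O5 as its two ends. On the other molecule, C3 and C4 are the two carbons of a vinyl group. C3 carries one hydrogen and is bound to a five-membered ring that holds a sulfur and a nitrogen, at the ring carbon lying between these two heteroatoms. C4 is the methylene end, with two hydrogens and no substituent.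

Now read the product. C9 is bound to C3 and O5 is bound to C4, so two bonds form, one carbon-carbon and one carbon-oxygen. C9-S1 drops to a single bond, and C3-C4 drops to a single bond. The two ends of the three-atom chain have thus met the two ends of the vinyl group, with the carbon end on the substituted carbon and the oxygen end on the methylene carbon. Walking round the product from C9 through S1, O5, C4 and C3 and back to C9 gives a five-membered ring in which sulfur and oxygen are bonded to each other. The isopropyl group stays on C9 and the sulfur-and-nitrogen ring stays on C3, so these two groups stand on neighbouring ring carbons. The product is drawn with no formal charges, and both C9 and C3 are drawn as stereocentres. Both new bonds belong to the same step, whose transition state is endo, with the reacting atoms in a ring of five atoms.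

Each number in a solvent rests on single points at the gas-phase geometries, in electronic energy at B3LYP-D3(BJ)/def2-SVP, and is set against the gas phase; the barrier is counted from the complex of the two partners; up to 0.5 kcal/mol counts as about the same. The calculation finds a barrier of 13.2 kcal/mol in the gas phase for this step. Acetonitrile raises the barrier by 1.3 kcal/mol in the conductor-like model and raises it by 0.5 kcal/mol in SMD: the second counts as about the same as in the gas phase. Toluene raises the barrier by 0.7 kcal/mol in the conductor-like model and raises it by 0.3 kcal/mol in SMD: the second counts as about the same as in the gas phase. Acetonitrile leaves the barrier 0.6 kcal/mol above where toluene leaves it, both in the conductor-like model. The charges are IAO charges. The labelled atoms are C9, S1 and O5 of the left-hand molecule and C3 and C4 of the vinyl group, and at them C9-C3 and O5-C4 form, while the bond orders of C9-S1, C3-C4 and S1-O5 change. Signs aside, the labelled atoms bear 0.51 e less charge at the transition state than at the reactant end of the path. Of every 100 steps computed alike whose labelled atoms bear over 0.10 e less charge, signs aside, at the transition state, acetonitrile in the conductor-like model lowers the barrier in 31, leaves it about the same in 35 and raises it in 34: this step is one of the 34 with the higher barrier; in SMD acetonitrile leaves this step's barrier about the same. Oxidised sulfur needs a larger basis than def2-SVP. This step's gas-phase barrier is better taken from ωB97M-V/def2-TZVP, which on the same geometries gives 21.9 kcal/mol.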